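Two bonds have to be made in `Fc1c(F)c(F)c([C:8]#[N+:5][CH2-:1])c(F)c1F.Fc1cc(F)cc([C:9]#[N:3])c1>>Fc1cc(F)cc([C:9]2=[N:3][CH2:1][N:5]=[C:8]2c2c(F)c(F)c(F)c(F)c2F)c1`, C8-C9 and C1-N3, and none has to be broken. The methylene end C1 of the ylide has to reach N3 of the cyano group, and C8 has to reach C9. C8 carries the ring with five fluorine atoms and C9 the ring with two. The product carries a new five-membered ring holding two nitrogen atoms. In that ring N3 is doubly bonded to C9 and N5 to C8, and C1 is a methylene group between the two nitrogen atoms.

As drawn, from left to right, this step is a 1,3-dipolar cycloaddition of a nitrile ylide to a cyano group.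

How high is the climb to the saddle point of this step, and does that question have one answer? Which kind of energy is meant, from which zero, at which level, in which medium?

Unless something else is named, an energy here is an electronic energy at ωB97M-V/def2-TZVP on geometries from B3LYP-D3(BJ)/def2-SVP in the gas phase and a barrier is counted from the separated molecules. For this step the calculation arrives at a barrier of 7.4 kcal/mol in electronic energy above the separated molecules at ωB97M-V/def2-TZVP//B3LYP-D3(BJ)/def2-SVP in the gas phase. What becomes of this figure as the vibrations of the molecules enter the count? One step along comes a barrier of 8.3 kcal/mol in electronic energy with zero-point energy above the separated molecules at ωB97M-V/def2-TZVP//B3LYP-D3(BJ)/def2-SVP in the gas phase. The step after that brings a barrier of 8.1 kcal/mol in enthalpy above the separated molecules at ωB97M-V/def2-TZVP//B3LYP-D3(BJ)/def2-SVP in the gas phase.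

The free energy of activation is the difference in Gibbs free energy between the saddle point and the separated reactants in their chosen standard state. The calculation places this quantity at a barrier of 20.3 kcal/mol in free energy (harmonic, 1 atm) above the separated molecules at ωB97M-V/def2-TZVP//B3LYP-D3(BJ)/def2-SVP in the gas phase. A different treatment of the low modes gives a barrier of 22.6 kcal/mol in free energy (low modes after Grimme, 1 atm) above the separated molecules at ωB97M-V/def2-TZVP//B3LYP-D3(BJ)/def2-SVP in the gas phase. A different standard state gives a barrier of 18.4 kcal/mol in free energy (harmonic, 1 M) above the separated molecules at ωB97M-V/def2-TZVP//B3LYP-D3(BJ)/def2-SVP in the gas phase. With both choices made, the saddle point stands at a barrier of 20.7 kcal/mol in free energy (low modes after Grimme, 1 M) above the separated molecules at ωB97M-V/def2-TZVP//B3LYP-D3(BJ)/def2-SVP in the gas phase.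

The barrier in electronic energy above the separated molecules in the gas phase, always with the saddle point and the minima on both sides as optimised at B3LYP-D3(BJ)/def2-SVP, comes to 3.1 kcal/mol at B3LYP-D3(BJ)/def2-SVP, 15.3 kcal/mol at B3LYP/6-31G(d), 4.8 kcal/mol at PBE0-D3(BJ)/def2-TZVP, 6.3 kcal/mol at ωB97X-D/6-311+G(d,p) and 7.4 kcal/mol at ωB97M-V/def2-TZVP. Set against the barrier of the geometry's own level, from B3LYP-D3(BJ)/def2-SVP to B3LYP/6-31G(d)//B3LYP-D3(BJ)/def2-SVP the barrier, counted from the separated molecules, rises by 12.2 kcal/mol; both barriers are in electronic energy in the gas phase. In the same comparison, from B3LYP-D3(BJ)/def2-SVP to PBE0-D3(BJ)/def2-TZVP//B3LYP-D3(BJ)/def2-SVP the barrier, counted from the separated molecules, rises by 1.7 kcal/mol; both barriers are in electronic energy in the gas phase. The third comparison runs likewise: from B3LYP-D3(BJ)/def2-SVP to ωB97X-D/6-311+G(d,p)//B3LYP-D3(BJ)/def2-SVP the barrier, counted from the separated molecules, rises by 3.2 kcal/mol; both barriers are in electronic energy in the gas phase.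

What does a continuum around the molecules do to the barrier? Two solvents enter the calculation, each in two continuum models. For the first solvent, the barrier, counted from the separated molecules, rises by 2.1 kcal/mol on the way from the gas phase into a conductor-like polarizable continuum model of acetonitrile, at B3LYP-D3(BJ)/def2-SVP, in electronic energy. With its other model, the barrier, counted from the separated molecules, rises by 2.7 kcal/mol on the way from the gas phase into the SMD (solvation model based on density) continuum model of acetonitrile, at B3LYP-D3(BJ)/def2-SVP, in electronic energy. Turning to the second solvent, the barrier, counted from the separated molecules, rises by 1.1 kcal/mol on the way from the gas phase into a conductor-like polarizable continuum model of toluene, at B3LYP-D3(BJ)/def2-SVP, in electronic energy. With its other model, the barrier, counted from the separated molecules, rises by 2.5 kcal/mol on the way from the gas phase into the SMD (solvation model based on density) continuum model of toluene, at B3LYP-D3(BJ)/def2-SVP, in electronic energy.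

Where does the step lead? The path ends with a -49.2 kcal/mol reaction energy in electronic energy between the minima at the two ends of the path at B3LYP-D3(BJ)/def2-SVP in the gas phase. The step closes with a -55.9 kcal/mol reaction energy in electronic energy between the minima at the two ends of the path at ωB97M-V/def2-TZVP//B3LYP-D3(BJ)/def2-SVP in the gas phase.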